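What is on the page? The reaction as drawn is `CCS[C:1](=O)[O:6]/[CH:2]=[CH:5]\[CH:8]=[N:4]\C>>CCS[C:1](=O)[N:4](C)/[CH:8]=[CH:5]\[CH:2]=[O:6]`. C1 carries a carbonyl oxygen and an ethylthio group, and on the left it is bonded to O6. O6 sits on C2, one end of a chain that runs through C5 and C8 to N4, and N4 bears a methyl group. On the right, C1 is bonded to N4, so the N4-C1 bond forms and the O6-C1 bond breaks. Along the chain, C2-O6 rises to a double bond, C5-C2 drops to a single bond, C8-C5 rises to a double bond and N4-C8 drops to a single bond. As drawn, from left to right, this step is a 1,5-shift of an acyl group from oxygen to nitrogen.

What should the climb cost? The forecaster reasoned that N4 would be a reasonably good nucleophile. It argued that the sulfur would activate C1 only weakly. It expected O6 to depart into a stable carbonyl. The forecaster thought that the whole conjugated chain would have to reorganise. It also judged that an acyl transfer with no solvent to assist it would be costly.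

What would the balance of the step be? The forecaster reasoned that the new carbonyl and the amide-type character of the nitrogen-acyl link would favour the product. It mistakenly took the conjugation of the starting chain to be lost, though the chain stays conjugated in the product, and so expected a slight offset. The step should still run clearly downhill.

Before any figure means anything, its terms must be fixed: unless something else is named, an energy here is an electronic energy at ωB97M-V/def2-TZVP on geometries from B3LYP-D3(BJ)/def2-SVP in the gas phase, and a barrier is counted from the reactant at its lowest located minimum. On those terms the saddle point stands at a barrier in electronic energy above the reactant at its lowest located minimum at ωB97M-V/def2-TZVP//B3LYP-D3(BJ)/def2-SVP in the gas phase that comes to 18.3 kcal/mol. The blind forecast of 27.0 kcal/mol for the barrier in electronic energy above the reactant at its lowest located minimum at ωB97M-V/def2-TZVP//B3LYP-D3(BJ)/def2-SVP in the gas phase came out 8.7 kcal/mol too high.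

From where else can the count start? The path begins at a minimum of its own. That starting point yields a barrier in electronic energy above the minimum at the reactant end of the path at ωB97M-V/def2-TZVP//B3LYP-D3(BJ)/def2-SVP in the gas phase that comes to 10.3 kcal/mol.

How much depends on the method? On the geometries optimised at B3LYP-D3(BJ)/def2-SVP, the saddle point's and those of the minima on both sides, the barrier in electronic energy above the reactant at its lowest located minimum in the gas phase comes to 14.7 kcal/mol at B3LYP-D3(BJ)/def2-SVP, 16.4 kcal/mol at B3LYP-D3(BJ)/6-31G(d), 17.5 kcal/mol at M06-2X/6-31G(d), 19.6 kcal/mol at ωB97X-D/def2-TZVP and 18.3 kcal/mol at ωB97M-V/def2-TZVP. Each step away from the geometries' own level can be read singly. In electronic energy in the gas phase, the change from B3LYP-D3(BJ)/def2-SVP to B3LYP-D3(BJ)/6-31G(d)//B3LYP-D3(BJ)/def2-SVP raises the barrier, counted from the reactant at its lowest located minimum, by 1.7 kcal/mol. Next, in electronic energy in the gas phase, the change from B3LYP-D3(BJ)/def2-SVP to M06-2X/6-31G(d)//B3LYP-D3(BJ)/def2-SVP raises the barrier, counted from the reactant at its lowest located minimum, by 2.8 kcal/mol. Then in electronic energy in the gas phase, the change from B3LYP-D3(BJ)/def2-SVP to ωB97X-D/def2-TZVP//B3LYP-D3(BJ)/def2-SVP raises the barrier, counted from the reactant at its lowest located minimum, by 4.9 kcal/mol.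

What do continuum surroundings do? Going from the gas phase to a conductor-like polarizable continuum model of toluene at B3LYP-D3(BJ)/def2-SVP, in electronic energy, lowers the barrier, counted from the reactant at its lowest located minimum, by 1.3 kcal/mol. With the other model of that solvent, going from the gas phase to the SMD (solvation model based on density) continuum model of toluene at B3LYP-D3(BJ)/def2-SVP, in electronic energy, lowers the barrier, counted from the reactant at its lowest located minimum, by 2.2 kcal/mol. The second solvent gets the same treatment: going from the gas phase to a conductor-like polarizable continuum model of acetonitrile at B3LYP-D3(BJ)/def2-SVP, in electronic energy, lowers the barrier, counted from the reactant at its lowest located minimum, by 2.6 kcal/mol. With its second model, going from the gas phase to the SMD (solvation model based on density) continuum model of acetonitrile at B3LYP-D3(BJ)/def2-SVP, in electronic energy, lowers the barrier, counted from the reactant at its lowest located minimum, by 3.2 kcal/mol.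

Where does the step lead? The path ends with a reaction energy in electronic energy between the minima at the two ends of the path at ωB97M-V/def2-TZVP//B3LYP-D3(BJ)/def2-SVP in the gas phase that comes to -11.1 kcal/mol. A second figure is a reaction energy in electronic energy between the minima at the two ends of the path at B3LYP-D3(BJ)/def2-SVP in the gas phase that comes to -14.0 kcal/mol. A third is a reaction energy in electronic energy between the separate, relaxed molecules of the two sides at ωB97M-V/def2-TZVP//B3LYP-D3(BJ)/def2-SVP in the gas phase that comes to -6.9 kcal/mol. The blind forecast of -12.0 kcal/mol for the reaction energy in electronic energy between the separate, relaxed molecules of the two sides at ωB97M-V/def2-TZVP//B3LYP-D3(BJ)/def2-SVP in the gas phase came out 5.1 kcal/mol too low.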